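`Clc1ccc([CH:5]=[N+:9]=[N-:6])cc1.C1CC1[C:1]#[CH:4]`

The ring to watch at the transition state has five atoms, C5, N9, N6, C1 and C4, and their labels stand in the reaction as drawn: `Clc1ccc([CH:5]=[N+:9]=[N-:6])cc1.C1CC1[C:1]#[CH:4]>>Clc1ccc([C@@H:5]2[N:9]=[N:6][C:1](C3CC3)=[CH:4]2)cc1`. The step drawn here, read from left to right, is a 1,3-dipolar cycloaddition of a diazo compound to an alkyne. On the left, C5 carries one hydrogen and the chlorophenyl ring, N9 is the middle nitrogen with the formal plus charge, and N6 is the end nitrogen with the formal minus charge. The other molecule has a hydrogen on C4 and the cyclopropyl ring on C1. Two new bonds appear on the right: C5-C4 forms and N6-C1 forms. C5-N9 drops to a single bond. C4-C1, drawn triple on the left, is drawn double on the right.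

What I want from the computation is plain. How high is the barrier for this step? How far does that figure move when the level changes and the structures stay put? The saddle point and the minima on both sides were optimised at B3LYP-D3(BJ)/def2-SVP, and every other level here is a single point on those structures. Unless something else is named, barriers are counted from the complex of the two partners and given in electronic energy, in the gas phase, at B3LYP-D3(BJ)/def2-SVP.

The calculation gives this step an 18.6 kcal/mol barrier at B3LYP-D3(BJ)/def2-SVP in the gas phase, in electronic energy, above the complex of the two partners. Alongside it comes a reaction energy of -43.6 kcal/mol at B3LYP-D3(BJ)/def2-SVP in the gas phase, in electronic energy, between the minima at the two ends of the path.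

Change the basis set next, and keep everything else. The step now shows a 17.0 kcal/mol barrier at B3LYP-D3(BJ)/6-31G(d)//B3LYP-D3(BJ)/def2-SVP in the gas phase, in electronic energy, above the complex of the two partners. Its partner figure is a reaction energy of -47.7 kcal/mol at B3LYP-D3(BJ)/6-31G(d)//B3LYP-D3(BJ)/def2-SVP in the gas phase, in electronic energy, between the minima at the two ends of the path. Going from B3LYP-D3(BJ)/def2-SVP to B3LYP-D3(BJ)/6-31G(d)//B3LYP-D3(BJ)/def2-SVP, in electronic energy in the gas phase, lowers the barrier, counted from the complex of the two partners, by 1.6 kcal/mol.

Now the dispersion term comes off, on that same basis set. Here the step has an 18.7 kcal/mol barrier at B3LYP/6-31G(d)//B3LYP-D3(BJ)/def2-SVP in the gas phase, in electronic energy, above the complex of the two partners. Beside that stands a reaction energy of -45.7 kcal/mol at B3LYP/6-31G(d)//B3LYP-D3(BJ)/def2-SVP in the gas phase, in electronic energy, between the minima at the two ends of the path. Going from B3LYP-D3(BJ)/def2-SVP to B3LYP/6-31G(d)//B3LYP-D3(BJ)/def2-SVP, in electronic energy in the gas phase, moves the barrier, counted from the complex of the two partners, by 0.1 kcal/mol: the two values count as about the same.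

A third basis set comes next, with the dispersion term back on. For the same saddle point we get a 19.5 kcal/mol barrier at B3LYP-D3(BJ)/def2-TZVP//B3LYP-D3(BJ)/def2-SVP in the gas phase, in electronic energy, above the complex of the two partners. The two ends of the step come out with a reaction energy of -40.2 kcal/mol at B3LYP-D3(BJ)/def2-TZVP//B3LYP-D3(BJ)/def2-SVP in the gas phase, in electronic energy, between the minima at the two ends of the path. Going from B3LYP-D3(BJ)/def2-SVP to B3LYP-D3(BJ)/def2-TZVP//B3LYP-D3(BJ)/def2-SVP, in electronic energy in the gas phase, moves the barrier, counted from the complex of the two partners, by 0.9 kcal/mol: the two values count as about the same.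

Two other functionals remain, each on that third basis set. The first of them assigns the step an 18.1 kcal/mol barrier at PBE0-D3(BJ)/def2-TZVP//B3LYP-D3(BJ)/def2-SVP in the gas phase, in electronic energy, above the complex of the two partners. With it goes a reaction energy of -50.6 kcal/mol at PBE0-D3(BJ)/def2-TZVP//B3LYP-D3(BJ)/def2-SVP in the gas phase, in electronic energy, between the minima at the two ends of the path. Going from B3LYP-D3(BJ)/def2-SVP to PBE0-D3(BJ)/def2-TZVP//B3LYP-D3(BJ)/def2-SVP, in electronic energy in the gas phase, moves the barrier, counted from the complex of the two partners, by 0.5 kcal/mol: the two values count as about the same.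

The second one assigns the step a 22.0 kcal/mol barrier at M06-2X/def2-TZVP//B3LYP-D3(BJ)/def2-SVP in the gas phase, in electronic energy, above the complex of the two partners. With that goes a reaction energy of -43.7 kcal/mol at M06-2X/def2-TZVP//B3LYP-D3(BJ)/def2-SVP in the gas phase, in electronic energy, between the minima at the two ends of the path. Going from B3LYP-D3(BJ)/def2-SVP to M06-2X/def2-TZVP//B3LYP-D3(BJ)/def2-SVP, in electronic energy in the gas phase, raises the barrier, counted from the complex of the two partners, by 3.4 kcal/mol.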